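How high is the barrier that the two rings of this molecule must cross? Start with the drawing: `[cH:6]1cn(c(=O)[c:9]([C:10]#N)[c:4]1-[c:8]1[c:1](ccc[cH:5]1)[O:2]C)Cc1ccccc1`. The bond C8-C4 joins a benzene ring to a six-membered pyridone ring, and that bond is the moving part. What happens here is a biaryl-type turn through the plane. The benzyl group on the ring nitrogen lies at the opposite end of the pyridone ring, away from the bond. Next to the axis, C9 bears a cyano group, C6 bears a hydrogen, C1 bears a methoxy group and C5 bears a hydrogen. Structures and energies were obtained with the neural network potential OrbMol v2.

The forecaster, given only the drawing and the motion, first saw that this passage set the methoxy group and the cyano group on opposite edges, the kinder of the two ways through. On one edge O2 met H6 and on the other H5 met the cyano carbon C10, each a single hydrogen-against-substituent contact. The forecaster reasoned that O2 was small, with its methyl lying in the ring plane and pointing away, and that weak attraction to the polarised H6 might even help. The slim cyano group sat rigidly in the plane and could not turn aside, and so the forecaster charged H5 against C10 about the same cost. In the flat form the central bond should stretch, the outer angles splay and the rings buckle a little, while conjugation between the electron-rich anisole ring and the electron-poor pyridone gave some energy back. Adding the contacts and some residual strain gave the forecaster a barrier of moderate height. At the start the forecaster pictured the rings well twisted, beyond the twist of unsubstituted biphenyl and short of perpendicular, as some conjugation remained.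

Now for what the calculation found, and the geometry comes first. At the saddle point C1 faces C6 and C5 faces C9. At the transition state, where C1 meets C6, O2···H6 is down to 1.95 Å. On the edge where C5 faces C9, the closest contact at the saddle point is H5···C10 at 2.06 Å. C8-C4 runs from 1.48 Å at the start to 1.50 Å at the saddle and to 1.48 Å at the end. At the start the angle between the two ring planes is about 55°, at the transition state 0°, at the end about 55°. The guess for the twist at the start, 60°, lay about 5° too wide. Then the energies. Barriers start from the starting form, as gas-phase electronic energy, except where stated. The answer to the question is a climb of 10.2 kcal/mol in electronic energy to the saddle point, with 11.3 kcal/mol as the free energy of activation at 298 K (low modes treated after Grimme) beside it. The path started from a single initial conformer. The guess of 9.0 kcal/mol for the barrier in electronic energy came out 1.2 kcal/mol too low. The end lies at 0.1 kcal/mol in electronic energy against the start, which counts as level. The potential was fitted to ωB97M-V/def2-TZVPD. The angle C5-C8-C4 is 120° at all three points. The passage with C1 facing C9 was not computed.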